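Question: which bonds change in the reaction `C[CH:4]=[C:3]=O.CC(C)OC[CH:7]=[O:6]>>CC(C)OC[C@H:7]1[C@H:4](C)[C:3](=O)[O:6]1`, and how high is the barrier of this step?

Two new bonds have to be made, C4-C7 and C3-O6, and nothing breaks outright: C4-C3 drops to a single bond and C7-O6 drops to a single bond. The ketene `C[CH:4]=[C:3]=O` brings in C3 and C4. C3 is the middle carbon of the ketene: it holds a double bond to C4 and a double bond to the ketene oxygen, and it bears no hydrogen. C4 is the end carbon, with one methyl group and one hydrogen. The aldehyde `CC(C)OC[CH:7]=[O:6]` brings in C7 and O6. C7 is the carbonyl carbon, with one hydrogen and a methylene group that leads through an ether oxygen to an isopropyl group. O6 is the carbonyl oxygen and has no other partner.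

Following the connections in the product, the path runs from C3 to C4, from C4 to C7, from C7 to O6 and from O6 back to C3. The product `CC(C)OC[C@@H:7]1[O:6][C:3](=O)[C@H:4]1C` is a lactone with a four-membered ring, made of three carbons and one oxygen. C3 stays a carbonyl carbon: its bond to the former ketene oxygen remains a double bond, and it now bears O6 as the ring oxygen. The methyl group stays on C4 and the isopropyl ether side chain stays on C7. C4 carries hydrogen, methyl, C3 and C7, while C7 carries hydrogen, the side chain, O6 and C4, so the drawn product holds two stereocentres. All atoms of both partners end up in the one product.

Each number in a solvent rests on single points at the gas-phase geometries, in electronic energy at B3LYP-D3(BJ)/def2-SVP, and is set against the gas phase; the barrier is counted from the complex of the two partners; up to 0.5 kcal/mol counts as about the same. The saddle point in question lies on the way from that complex to the lactone. The calculation gives the step a barrier of 24.6 kcal/mol in the gas phase. The conductor-like model lowers the barrier by 1.8 kcal/mol in acetonitrile and lowers it by 0.9 kcal/mol in toluene. SMD lowers the barrier by 2.0 kcal/mol in acetonitrile and lowers it by 1.0 kcal/mol in toluene. The conductor-like model and SMD lie within 0.5 kcal/mol of each other in the barrier, for each solvent. Charges are IAO charges. The labelled atoms are, as drawn, the ketene carbons C3 and C4 and the aldehyde atoms C7 and O6; at them C4-C7 and C3-O6 form, and C4-C3 and C7-O6 each drop to a single bond. Signs aside, the labelled atoms bear about as much charge at the transition state as at the reactant end of the path. Of every 100 steps computed alike whose labelled atoms bear about as much charge, signs aside, at the transition state, acetonitrile in the conductor-like model lowers the barrier in 51, leaves it about the same in 33 and raises it in 16: this step is one of the 51 with the lower barrier; in SMD acetonitrile lowers this step's barrier.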